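The bonds to be made and broken in `Fc1ccc[c:6]([S@@+:9]([CH2-:1])[CH2:3][CH3:4])c1>>Fc1ccc[c:6]([S:9][CH3:1])c1.[CH2:3]=[CH2:4]` are three: H4-C1 forms, H4-C4 breaks and C3-S9 breaks. As drawn, from left to right, this step is an alpha',beta elimination of a free sulfonium ylide over five centres, the ylide carbon taking the beta hydrogen, giving an alkene and a sulfide.

In the reactant, S9 bears a formal positive charge and C1, the methylene carbon bonded to it, a formal negative charge. S9 also carries an ethyl group, attached through C3, and an aryl ring, attached at C6, with a fluorine meta to C6. H4 is bonded to C4, the terminal carbon of the ethyl group. The chain C1, S9, C3, C4 thus links the carbon that receives H4 to the carbon that gives it up. With H4 gone from C4 and S9 gone from C3, the C4-C3 bond rises to a double bond, and the two carbons leave as ethene. C1, now carrying the former H4, stays on S9 as the methyl group of the sulfide, and the two formal charges are gone.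

How high is the saddle point of this step, and how much energy separates the two sides? How far do these numbers differ from one level of theory to the next? The saddle point and the minima on both sides were optimised at B3LYP-D3(BJ)/def2-SVP, and every other level below is a single point on those geometries. Unless something else is named, an energy here is an electronic energy at B3LYP-D3(BJ)/def2-SVP in the gas phase and a barrier is counted from the reactant at its lowest located minimum.

The calculation gives the step a barrier that comes to 12.2 kcal/mol in electronic energy above the reactant at its lowest located minimum at B3LYP-D3(BJ)/def2-SVP in the gas phase. The step comes with a reaction energy of -29.9 kcal/mol in electronic energy between the separate, relaxed molecules of the two sides at B3LYP-D3(BJ)/def2-SVP in the gas phase.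

The first of the other levels keeps the functional of the optimisation and takes a different basis set. On the same geometries it returns a barrier that comes to 15.7 kcal/mol in electronic energy above the reactant at its lowest located minimum at B3LYP-D3(BJ)/def2-TZVP//B3LYP-D3(BJ)/def2-SVP in the gas phase. For the two sides of the reaction it returns a reaction energy of -27.4 kcal/mol in electronic energy between the separate, relaxed molecules of the two sides at B3LYP-D3(BJ)/def2-TZVP//B3LYP-D3(BJ)/def2-SVP in the gas phase. Set against B3LYP-D3(BJ)/def2-SVP, B3LYP-D3(BJ)/def2-TZVP//B3LYP-D3(BJ)/def2-SVP raises the barrier, counted from the reactant at its lowest located minimum, by 3.5 kcal/mol; both barriers are in electronic energy in the gas phase.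

The next level brings a different functional and a different basis set at once. On the same geometries, the step now has a barrier that comes to 17.2 kcal/mol in electronic energy above the reactant at its lowest located minimum at M06-2X/6-311+G(d,p)//B3LYP-D3(BJ)/def2-SVP in the gas phase. Its two sides are separated by a reaction energy of -31.2 kcal/mol in electronic energy between the separate, relaxed molecules of the two sides at M06-2X/6-311+G(d,p)//B3LYP-D3(BJ)/def2-SVP in the gas phase. Set against B3LYP-D3(BJ)/def2-SVP, M06-2X/6-311+G(d,p)//B3LYP-D3(BJ)/def2-SVP raises the barrier, counted from the reactant at its lowest located minimum, by 5.0 kcal/mol; both barriers are in electronic energy in the gas phase.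

The level after that keeps the basis set of the level before and takes up a third functional. On those geometries it yields a barrier that comes to 17.6 kcal/mol in electronic energy above the reactant at its lowest located minimum at ωB97X-D/6-311+G(d,p)//B3LYP-D3(BJ)/def2-SVP in the gas phase. For the two sides it yields a reaction energy of -31.1 kcal/mol in electronic energy between the separate, relaxed molecules of the two sides at ωB97X-D/6-311+G(d,p)//B3LYP-D3(BJ)/def2-SVP in the gas phase. Set against B3LYP-D3(BJ)/def2-SVP, ωB97X-D/6-311+G(d,p)//B3LYP-D3(BJ)/def2-SVP raises the barrier, counted from the reactant at its lowest located minimum, by 5.4 kcal/mol; both barriers are in electronic energy in the gas phase.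

One level remains, which pairs this third functional with the basis set of the first of the other levels. There the step shows a barrier that comes to 20.2 kcal/mol in electronic energy above the reactant at its lowest located minimum at ωB97X-D/def2-TZVP//B3LYP-D3(BJ)/def2-SVP in the gas phase. Its two sides stand apart by a reaction energy of -26.8 kcal/mol in electronic energy between the separate, relaxed molecules of the two sides at ωB97X-D/def2-TZVP//B3LYP-D3(BJ)/def2-SVP in the gas phase. Set against B3LYP-D3(BJ)/def2-SVP, ωB97X-D/def2-TZVP//B3LYP-D3(BJ)/def2-SVP raises the barrier, counted from the reactant at its lowest located minimum, by 8.0 kcal/mol; both barriers are in electronic energy in the gas phase.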